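In `C/[N+:4]([CH2-:7])=[CH:8]\C`, nitrogen N4 carries a methyl group and a formal positive charge. Next to it stand C7, a bare methylene end with a formal negative charge, and C8, which bears a methyl group and one hydrogen. In `C[C:2]#[C:3]c1ncco1`, the triple bond C2-C3 has a methyl group on C2 and an oxazole ring on C3. The drawn product is `C[N:4]1[CH2:7][C:3](c2ncco2)=[C:2](C)[C@H:8]1C`. Reading across, C8-C2 and C7-C3 form, C8-N4 drops to a single bond, and C2-C3 ends up as a double bond. The product has a five-membered ring containing one nitrogen.

The step drawn here, read from left to right, is a 1,3-dipolar cycloaddition of an azomethine ylide to an alkyne.

The forecaster judged the ylide to be a reactive partner. It reasoned that the oxazole ring on C3 would give only mild activation. It also expected the methyl group on C2 to raise the barrier a little through donation. The forecaster expected the step to release energy, with two pi bonds traded for two new sigma bonds. It reasoned that the charge-separated ylide would be quenched into a neutral amine.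

For the climb itself, what follows is electronic energy at ωB97M-V/def2-TZVP on geometries from B3LYP-D3(BJ)/def2-SVP in the gas phase, with each barrier counted from the complex of the two partners, wherever nothing else is named. The calculation arrives at a 3.2 kcal/mol barrier in electronic energy above the complex of the two partners at ωB97M-V/def2-TZVP//B3LYP-D3(BJ)/def2-SVP in the gas phase.

The blind forecast of 10.0 kcal/mol for the barrier in electronic energy above the complex of the two partners at ωB97M-V/def2-TZVP//B3LYP-D3(BJ)/def2-SVP in the gas phase lies 6.8 kcal/mol over the calculated value.

Next come the same structures at other levels. With the saddle point and the minima on both sides kept as optimised at B3LYP-D3(BJ)/def2-SVP, the barrier in electronic energy above the complex of the two partners in the gas phase comes to 2.6 kcal/mol at B3LYP-D3(BJ)/def2-SVP, 1.7 kcal/mol at B3LYP-D3(BJ)/6-31G(d), 4.2 kcal/mol at ωB97X-D/def2-TZVP and 3.2 kcal/mol at ωB97M-V/def2-TZVP. Two of these can be set against the level that produced the geometries. One switch keeps the functional: going from B3LYP-D3(BJ)/def2-SVP to B3LYP-D3(BJ)/6-31G(d)//B3LYP-D3(BJ)/def2-SVP, in electronic energy in the gas phase, moves the barrier, counted from the complex of the two partners, by 0.9 kcal/mol: the two values count as about the same. The other switch changes the functional and the basis set: going from B3LYP-D3(BJ)/def2-SVP to ωB97X-D/def2-TZVP//B3LYP-D3(BJ)/def2-SVP, in electronic energy in the gas phase, raises the barrier, counted from the complex of the two partners, by 1.6 kcal/mol.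

That leaves the question of where the step leads. The path closes with a reaction energy of -78.8 kcal/mol in electronic energy between the minima at the two ends of the path at B3LYP-D3(BJ)/def2-SVP in the gas phase. The step ends with a reaction energy of -85.0 kcal/mol in electronic energy between the minima at the two ends of the path at ωB97M-V/def2-TZVP//B3LYP-D3(BJ)/def2-SVP in the gas phase.

The blind forecast of -55.0 kcal/mol for the reaction energy in electronic energy between the minima at the two ends of the path at ωB97M-V/def2-TZVP//B3LYP-D3(BJ)/def2-SVP in the gas phase lies 30.0 kcal/mol over the calculated value.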